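Start with what the drawings show. The difluoromethyl member is `Cl[C:8]#[N+:5][N-:3]c1ccccc1.FC(F)C[C:7]#[CH:6]>>FC(F)C[c:7]1[n:3](-c2ccccc2)[n:5][c:8](Cl)[cH:6]1`, and the methoxymethyl member is `Cl[C:8]#[N+:5][N-:3]c1ccccc1.COCC[C:7]#[CH:6]>>COCC[c:7]1[n:3](-c2ccccc2)[n:5][c:8](Cl)[cH:6]1`. In both, C8 carries the chlorine, N3 carries the phenyl ring, and C6 is the end of the triple bond that bears hydrogen. Two bonds form, C8-C6 and N3-C7, and they close a ring of five atoms. The one change lies in the chain on C7. A methylene stands on C7, and the varied group stands on that methylene. The varied group sits one carbon away from a reacting atom, and no bond to it or to the methylene forms or breaks. Can a group at that distance reach the barrier at all?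

The forecaster reasoned that the difluoromethyl group would withdraw electrons through the methylene and would lower the empty orbital of the triple bond slightly. It reasoned that this should help the difluoromethyl member a little. It thought the methoxymethyl group would leave the triple bond close to that of a plain alkyl chain. The forecaster expected a slight preference for the difluoromethyl member, too slight to call the two barriers really different.

Unless the sentence names something else, read every energy as electronic energy at ωB97M-V/def2-TZVP on geometries from B3LYP-D3(BJ)/def2-SVP in the gas phase and every barrier as measured from the separated molecules. The blind forecast that the two barriers would come out about the same does not hold: the barrier in electronic energy above the separated molecules at ωB97M-V/def2-TZVP//B3LYP-D3(BJ)/def2-SVP in the gas phase for the methoxymethyl member, 5.2 kcal/mol, is higher than that for the difluoromethyl member, 3.4 kcal/mol. On the size of the gap, the blind forecast of 0.5 kcal/mol for the gap between the two barriers in electronic energy above the separated molecules at ωB97M-V/def2-TZVP//B3LYP-D3(BJ)/def2-SVP in the gas phase came out 1.3 kcal/mol too small. Set side by side in the calculation, the barrier in electronic energy above the separated molecules at ωB97M-V/def2-TZVP//B3LYP-D3(BJ)/def2-SVP in the gas phase of the difluoromethyl member lies 1.8 kcal/mol below that of the methoxymethyl member.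

Next comes the structure at the saddle point. C7 carries the chain. The bond to ask about is N3-C7, and then C8-C6 at the other end of the forming ring. How far has each come in the two members? What charges sit on N3, C7, C6 and C8, and how evenly do the bonds change? The charges are IAO charges and the bond orders are of Wiberg's kind, in the IAO basis, at B3LYP-D3(BJ)/def2-SVP. The two members are about the same in the mean share of their change in bond order that the two forming bonds have made, the charge on C8, the charge on N3, the charge on C6, the charge on C7 and the synchronicity, all at the transition state. And where on the path does the saddle point lie? In the calculation, the transition state is early in both members.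

Where does the step end? The end point is `FC(F)Cc1cc(Cl)nn1-c1ccccc1` for the difluoromethyl member and `COCCc1cc(Cl)nn1-c1ccccc1` for the methoxymethyl member, and the reaction energy in electronic energy between the separate, relaxed molecules of the two sides at ωB97M-V/def2-TZVP//B3LYP-D3(BJ)/def2-SVP in the gas phase for the methoxymethyl member, -116.9 kcal/mol, and that for the difluoromethyl member, -116.5 kcal/mol, are about the same.

One thing remains to ask: how far does the gap hang on the method? The barrier in electronic energy above the separated molecules at B3LYP-D3(BJ)/def2-SVP in the gas phase for the difluoromethyl member, -1.8 kcal/mol, is lower than that for the methoxymethyl member, 0.7 kcal/mol.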